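Let us start from the bonds to be made and broken, with the step written out on the board: `CCO[C-:7]([CH:2]=[CH2:3])[N+:8]#[C:5]C>>CCO[C:7]1=[CH:2][CH2:3][C:5](C)=[N:8]1`. We go through it atom by atom. C5-C3 forms, and it is the one new bond between atoms that stand apart in the reactant; the drawing marks no bond for breaking. C2-C3 drops to a single bond, C5-N8 drops from a triple to a double bond, and C7-C2 rises to a double bond. As drawn, from left to right, this step is a 1,5-electrocyclisation of a C-vinyl nitrile ylide.

Now the neighbours of the reacting atoms. C7 carries the ethoxy group and the negative formal charge, and it is bonded to N8, which carries the positive formal charge. C5 carries a methyl group. C3 is the methylene end of the vinyl group that stands on C7. The product is a five-membered ring with one nitrogen in it.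

That leaves several questions on the board. How close are the two ends of the new bond at the saddle point? How far has that bond come there, and what has happened along the chain beside it? Does charge shift at either end of the new bond on the way up? Where between reactant and product does the saddle point lie? And how high is the climb?

A word on our quantities before we go on: the charges are IAO charges and the bond orders are of Wiberg's kind, in the IAO basis, at B3LYP-D3(BJ)/def2-SVP.

We begin with the distance. The optimised structure has C5-C3 measuring 2.48 Å at the transition state, and the path ends with C5-C3 measuring 1.51 Å at the product end of the path. How far along is the new bond? It has a C5-C3 bond order of 0.30 at the transition state. C5-C3 stands at 24% of its change in bond order. Along the chain we find a C7-C2 bond order of 1.26 and a C2-C3 bond order of 1.61. Beside these stands a C7-N8 bond order of 1.37.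

What about the charges at the two ends of the new bond? We find a charge of -0.07 e on C5 at the reactant end of the path, then a charge of 0.01 e on C5 at the transition state. The other end has a charge of -0.29 e on C3 at the reactant end of the path, then a charge of -0.29 e on C3 at the transition state.

Where does all this put the saddle point? The saddle point is early. How many stages does the path pass through? The path has a single stage.

Now we turn to the energies. What follows is electronic energy at ωB97M-V/def2-TZVP on geometries from B3LYP-D3(BJ)/def2-SVP in the gas phase wherever nothing else is named, with each barrier counted from the reactant at its lowest located minimum. How high is the climb? The calculation gives a barrier in electronic energy above the reactant at its lowest located minimum at ωB97M-V/def2-TZVP//B3LYP-D3(BJ)/def2-SVP in the gas phase that comes to 8.3 kcal/mol. And where does the step end? It ends with a -53.9 kcal/mol reaction energy in electronic energy between the separate, relaxed molecules of the two sides at ωB97M-V/def2-TZVP//B3LYP-D3(BJ)/def2-SVP in the gas phase.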